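Read from the drawn reactant `[CH2:6]=[C:5](/[CH:3]=[CH:4]\[CH3:7])C1OCCO1`, the reacting carbons form one chain: C6, a terminal methylene carbon, is doubly bonded to C5; C5 is singly bonded to C3; C3 is doubly bonded to C4; and C4 carries the methyl carbon C7, from which H7 departs. C5 also bears the only group outside this chain, a dioxolane ring attached through the carbon that lies between its two oxygen atoms. That ring has five members as drawn, and it appears unchanged in the product `[CH2:7]=[CH:4]/[CH:3]=[C:5](\[CH3:6])C1OCCO1`. The cis arrangement about the C3 to C4 double bond places C7 on the same side as C5.

With labels, the step is `C1COC([C:5](=[CH2:6])/[CH:3]=[CH:4]\[CH3:7])O1>>C1COC(/[C:5]([CH3:6])=[CH:3]/[CH:4]=[CH2:7])O1`. H7-C7 breaks and H7-C6 forms, so one hydrogen passes from one end of the five-carbon chain to the other. The drawn double bonds shift along with it. C5-C6 drops to a single bond, and C3-C5 rises to a double bond. C4-C3 drops to a single bond, and C7-C4 rises to a double bond. C6 ends as a methyl group on C5, and C7 ends as a terminal methylene carbon.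

The saddle point and the minima on both sides were optimised at B3LYP-D3(BJ)/def2-SVP in the gas phase. Three further levels were then applied as single points on these same structures. Two questions are open. By how much does the barrier of this hydrogen shift differ once another level is named? How high is it at each of them? As to conventions, energies are given in electronic energy at B3LYP-D3(BJ)/def2-SVP in the gas phase, unless something else is named, and a barrier is counted from the reactant at its lowest located minimum.

The shifts come first, beginning with the level that keeps the basis set of the optimisation: set against B3LYP-D3(BJ)/def2-SVP, B3LYP/def2-SVP//B3LYP-D3(BJ)/def2-SVP moves the barrier, counted from the reactant at its lowest located minimum, by 0.2 kcal/mol, which counts as about the same, both in electronic energy in the gas phase. The next level has another basis set of double-zeta size: set against B3LYP-D3(BJ)/def2-SVP, B3LYP-D3(BJ)/6-31G(d)//B3LYP-D3(BJ)/def2-SVP raises the barrier, counted from the reactant at its lowest located minimum, by 1.1 kcal/mol, both in electronic energy in the gas phase. For the triple-zeta basis set, set against B3LYP-D3(BJ)/def2-SVP, B3LYP-D3(BJ)/def2-TZVP//B3LYP-D3(BJ)/def2-SVP moves the barrier, counted from the reactant at its lowest located minimum, by 0.8 kcal/mol, which counts as about the same, both in electronic energy in the gas phase. These statements concern this one saddle point and these four levels only; nothing in them says which number is to be taken as right.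

The reaction energies belong to a separate question, namely where `C=C/C=C(\C)C1OCCO1` lies relative to `C=C(/C=C\C)C1OCCO1`. The optimisation level yields a reaction energy in electronic energy between the separate, relaxed molecules of the two sides at B3LYP-D3(BJ)/def2-SVP in the gas phase that comes to -3.9 kcal/mol. The triple-zeta single points yield a reaction energy in electronic energy between the separate, relaxed molecules of the two sides at B3LYP-D3(BJ)/def2-TZVP//B3LYP-D3(BJ)/def2-SVP in the gas phase that comes to -4.5 kcal/mol.

There remain the barriers themselves, in the same order of levels: on the geometries optimised at B3LYP-D3(BJ)/def2-SVP, the saddle point's and those of the minima on both sides, the barrier in electronic energy above the reactant at its lowest located minimum in the gas phase comes to 33.3 kcal/mol at B3LYP-D3(BJ)/def2-SVP, 33.5 kcal/mol at B3LYP/def2-SVP, 34.5 kcal/mol at B3LYP-D3(BJ)/6-31G(d) and 34.2 kcal/mol at B3LYP-D3(BJ)/def2-TZVP.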